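Student: How close can somebody get to this transition state from the drawn structures alone?

Tutor: Let us begin with what the forecaster could see, and what it could not. It could see the structures, the bonds that change, the level, the medium and what was asked. It could see no number of the calculation. The step it had before it is this: `CO[C:2]([O:6][C@@H:4](c1ccc(F)cc1)[CH:7]=[CH2:9])=[CH2:3]>>CO[C:2](=[O:6])[CH2:3][CH2:9]/[CH:7]=[CH:4]\c1ccc(F)cc1`

The step drawn here, read from left to right, is a Claisen-type [3,3]-sigmatropic rearrangement of an allyl vinyl or allyl aryl ether, sulfide or amine.

Read the left side atom by atom. C2 carries the methoxy group and O6, and it is double-bonded to C3. O6 is joined to C4, which carries the fluorophenyl group and C7. C7 is double-bonded to the terminal carbon C9. The drawing demands that C3-C9 forms and O6-C4 breaks. Along with those two, C2-O6 rises to a double bond, C4-C7 rises to a double bond, C3-C2 drops to a single bond and C7-C9 drops to a single bond. The right side therefore shows an ester group at C2 and a cis double bond next to the aryl ring. The six reacting atoms C2, C3, C9, C7, C4 and O6 form a ring at the transition state, and that ring is a chair.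

Now follow the forecaster's thinking. The forecaster reasoned that the methoxy group on C2 would donate into the developing carbonyl. It reasoned that the breaking of O6-C4 would therefore run ahead of the making of C3-C9. The forecaster thought that the fluorophenyl group would stabilise positive or radical character on C4 and lower the barrier. Both effects should lengthen the forming and the breaking bond at the transition state. The forecaster argued that the cis double bond would put the aryl group in a pseudoaxial seat of the chair, and it reasoned that this seat would add a little to the barrier. The forecaster inferred a figure for the barrier from these effects, and it guessed a length for each of the two bonds. The forecaster concluded that the transition state would be early, since bond formation would have hardly started and the geometry would still look like the reactant.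

With that reasoning laid out, we can go through the calculation one item at a time, and the height of the climb comes up for the first time. Energies are given in electronic energy at B3LYP-D3(BJ)/def2-TZVP//B3LYP-D3(BJ)/def2-SVP in the gas phase, unless something else is named, and a barrier is counted from the reactant at its lowest located minimum. For this step the calculation gives an 18.8 kcal/mol barrier in electronic energy above the reactant at its lowest located minimum at B3LYP-D3(BJ)/def2-TZVP//B3LYP-D3(BJ)/def2-SVP in the gas phase. The blind forecast of 24.0 kcal/mol for the barrier in electronic energy above the reactant at its lowest located minimum at B3LYP-D3(BJ)/def2-TZVP//B3LYP-D3(BJ)/def2-SVP in the gas phase was 5.2 kcal/mol too high.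

The step as a whole has a reaction energy in electronic energy between the separate, relaxed molecules of the two sides at B3LYP-D3(BJ)/def2-TZVP//B3LYP-D3(BJ)/def2-SVP in the gas phase that comes to -37.0 kcal/mol.

Next, look at the structure at the top of the climb, which carries a single imaginary frequency of 385i cm-1. Take the forming bond to begin with: the optimised structure has C3-C9 measuring 2.63 Å at the transition state. The forecast of 2.35 Å for C3-C9 was 0.28 Å too short. Next comes C3-C9 measuring 1.54 Å at the product end of the path.

The breaking bond is next, and the path opens with O6-C4 measuring 1.46 Å at the reactant end of the path. The saddle point has O6-C4 measuring 1.87 Å at the transition state. The forecast of 2.10 Å for O6-C4 was 0.23 Å too long.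

How far have the bonds come at that point? Charges are IAO charges and bond orders are Wiberg bond orders in the IAO basis, at B3LYP-D3(BJ)/def2-SVP. The saddle point has C3-C9 with a bond order of 0.18 at the transition state and O6-C4 with a bond order of 0.47. Around the ring come C2-O6 with a bond order of 1.29 and C4-C7 with a bond order of 1.22. The same ring holds C3-C2 with a bond order of 1.53 and C7-C9 with a bond order of 1.71.

Now turn those orders into progress. C3-C9 has covered 18% of the way to its product bond order. O6-C4 has covered 47% of the way to its product bond order. O6-C4 is further along than C3-C9 at the transition state. The motion across the saddle point gives a further measure: of the stretching of the two forming and breaking bonds in the imaginary mode, O6-C4 makes up 75%. The calculation assigns a synchronicity of 0.55 at the transition state. Along the path the bonds change in one stage. On average the two forming and breaking bonds stand at 32% of their change in bond order at the transition state. The blind forecast that the transition state would be early holds: the transition state is early.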